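The forecaster's first thought on seeing `C[CH:6](C)[S:9][S@@:7](C1CCCC1)=[O:5]>>C[C:6](C)=[S:9].C1CCC([S:7][OH:5])C1` went straight to the sulfinyl oxygen. The forecaster reasoned that O5 would act as an internal base and would pull H6 off C6. Read the drawing atom by atom. C6 carries two methyl groups and H6, and it is bonded to S9. S9 is bonded to S7, and S7 carries O5 and the cyclopentyl ring. As drawn, from left to right, this step is a syn elimination of a thiosulfinate over five centres, giving a thiocarbonyl compound and a sulfenic acid. On the way across, H6-O5 forms, while H6-C6 and S9-S7 break. C6-S9 rises to a double bond, and S7-O5 drops to a single bond.

The forecaster thought the two methyl groups on C6 would steady the new carbon-sulfur double bond and would make H6 easier to remove. It reasoned that the sulfur-sulfur bond here should be long and weak, and it expected that bond to stretch readily. The forecaster judged that breaking so weak a bond should ease the climb, and it guessed a figure for the barrier. For the saddle point the forecaster pictured H6 partway between C6 and O5 with H6-C6 stretched. It expected the weak S9-S7 bond to stretch as well, and it guessed a length for each of the two. It reasoned that bond breaking and bond forming should both be partway done, and it concluded that the transition state should be central.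

Now the calculation, and the height of the climb comes first. Unless something else is named, an energy here is an electronic energy at ωB97M-V/def2-TZVP on geometries from B3LYP-D3(BJ)/def2-SVP in the gas phase and a barrier is counted from the reactant at its lowest located minimum. In the calculation, with the saddle point and the minima on both sides kept as optimised at B3LYP-D3(BJ)/def2-SVP, the barrier in electronic energy above the reactant at its lowest located minimum in the gas phase comes to 18.7 kcal/mol at B3LYP-D3(BJ)/def2-SVP, 22.4 kcal/mol at M06-2X/6-311+G(d,p), 23.2 kcal/mol at M06-2X/6-31G(d), 21.6 kcal/mol at ωB97X-D/def2-SVP and 30.0 kcal/mol at ωB97M-V/def2-TZVP. The blind forecast of 27.0 kcal/mol for the barrier in electronic energy above the reactant at its lowest located minimum at ωB97M-V/def2-TZVP//B3LYP-D3(BJ)/def2-SVP in the gas phase turned out 3.0 kcal/mol too low. For the whole step the calculation gives an 18.0 kcal/mol reaction energy between the separate, relaxed molecules of the two sides, in electronic energy at ωB97M-V/def2-TZVP//B3LYP-D3(BJ)/def2-SVP in the gas phase. Solvent is the next thing a chemist asks about. The barrier, counted from the reactant at its lowest located minimum, rises by 1.7 kcal/mol on the way from the gas phase into a conductor-like polarizable continuum model of acetonitrile, at B3LYP-D3(BJ)/def2-SVP, in electronic energy. The barrier, counted from the reactant at its lowest located minimum, moves by 0.1 kcal/mol on the way from the gas phase into the SMD (solvation model based on density) continuum model of toluene, at B3LYP-D3(BJ)/def2-SVP, in electronic energy: the two values count as about the same.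

Now to the geometry of the top of the climb. The reacting atoms form a ring of five atoms there, with an angle H6-C6-S9-S7 of -1° at the transition state. The motion across the top is a single imaginary frequency of 1326i cm-1. Of the stretching of the three forming and breaking bonds in the imaginary mode, H6-C6 makes up 52%, and of the stretching of the three forming and breaking bonds in the imaginary mode, S9-S7 makes up 0%.

Take the carbon end of the hydrogen transfer. The optimised structures have H6-C6 at 1.11 Å at the reactant end of the path and H6-C6 at 1.36 Å at the transition state. The forecast of 1.35 Å for H6-C6 turned out 0.01 Å too short, which counts as a hit. On the sulfur side the same two points of the path give S9-S7 at 2.22 Å at the reactant end of the path and S9-S7 at 2.60 Å at the transition state. The forecast of 2.60 Å for S9-S7 turned out exactly right, which counts as a hit. At the oxygen end the path passes through H6-O5 at 1.23 Å on its way to H6-O5 at 0.98 Å at the product end of the path.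

Next, what the electrons do. Charges are IAO charges and bond orders are Wiberg bond orders in the IAO basis, at B3LYP-D3(BJ)/def2-SVP. The oxygen shows a charge of -0.80 e on O5 at the reactant end of the path and then a charge of -0.65 e on O5 at the transition state. Its sulfur partner shows a charge of 0.93 e on S7 at the reactant end of the path and then a charge of 0.65 e on S7 at the transition state. The moving hydrogen shows a charge of 0.15 e on H6 at the reactant end of the path and then a charge of 0.24 e on H6 at the transition state. Bond orders at the saddle point come next, with a bond order of 1.33 for C6-S9 and a bond order of 1.09 for S7-O5. The bond order of H6-C6 at the transition state, 0.42, and that of S9-S7, 0.40, are about the same. Along the path the bonds change in one stage, and along the path H6-O5 and H6-C6 change together. Along the path H6-O5 and S9-S7 change together.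

How far has each bond come at the top? H6-O5 stands at 56% of its change in bond order at the transition state, H6-C6 stands at 53% of its change in bond order and S9-S7 stands at 48% of its change in bond order. The three forming and breaking bonds have made 52% of their change in bond order on average. The blind forecast that the transition state would be central holds: the transition state is central.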